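The bonds to be made and broken carry their atom labels in the reaction `C[CH:1]=[O:4].C=C(C)[CH2:2][NH2:3]>>[H]/[N:3]=[CH:2]/C(=C)C.C[CH2:1][OH:4]`. The class of this step gathers steps that start from two molecules, drawn from a public data set and recomputed alike, in each of which, as here, a carbon-hydrogen bond forms, a hydrogen-oxygen bond forms, a carbon-hydrogen bond breaks, a hydrogen-nitrogen bond breaks, a carbon-nitrogen single bond becomes a double bond and a carbon-oxygen double bond becomes a single bond. The sorting looks at the changing bonds and at which of them share an atom, at nothing beyond in the molecules; the members hold up to 9 non-hydrogen atoms. Here C1-H2 and O4-H3 form, while H2-C2 and H3-N3 break; C2-N3 rises to a double bond and C1-O4 drops to a single bond. One molecule is acetaldehyde: its carbonyl carbon C1 bears a methyl group and one hydrogen, and its carbonyl oxygen O4 is bonded to C1 alone. The partner is a primary amine. Its nitrogen N3 bears H3 and another hydrogen, and its methylene carbon C2 bears H2, another hydrogen and an isopropenyl group, whose alkene carbon carries a methyl group and a methylene end. The two hydrogens that change partners come from the neighbouring atoms C2 and N3 of the amine and end on the two atoms of the carbonyl group, C1 and O4. At the saddle point the reacting atoms form a ring of six atoms: C1, H2, C2, N3, H3 and O4. The products are an imine, with one hydrogen on N3 and with one hydrogen and the isopropenyl group on C2, and ethanol, with two hydrogens and the methyl group on C1 and a hydroxyl group at O4. Counted from the separated molecules: electronic energies, gas phase, geometries from B3LYP-D3(BJ)/def2-SVP throughout. From M06-2X/def2-TZVP to ωB97M-V/def2-TZVP this step's barrier goes from 32.9 kcal/mol to 34.2 kcal/mol: by +1.3 kcal/mol. Its class, 47 steps computed alike, has a median of +1.3 kcal/mol for that change, with eight of ten from +0.7 kcal/mol to +2.2 kcal/mol: this step lies inside that span. Take the barrier at M06-2X/def2-TZVP of a next step computed alike and add the median of its class; the barrier at ωB97M-V/def2-TZVP should lie within 0.9 kcal/mol of that: in the class itself that held for eight of ten or more of the steps. Two distances for this step: 1.3 kcal/mol between its barriers at M06-2X/def2-TZVP and at ωB97M-V/def2-TZVP as they stand, 0.0 kcal/mol once the median is added (34.2 kcal/mol): the latter is within the allowance. This step is one of the 47 steps counted.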